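Two bonds have to break in `CO[C:8]1=[C:4](OC(C)=O)[CH2:9][C:5](=O)[O:6][CH2:7]1>>CO[C:8]([C:4](OC(C)=O)=[CH2:9])=[CH2:7].O=[C:5]=[O:6]`: C9-C5 and C7-O6. No bond forms between atoms that were apart; what is made instead are double bonds along links already present. C9-C4 rises to a double bond, C8-C7 rises to a double bond and O6-C5 rises to a double bond, while C4-C8, the one carbon-carbon double bond of the ring, drops to a single bond. The reactant `CO[C:8]1=[C:4](OC(C)=O)[CH2:9][C:5](=O)[O:6][CH2:7]1` is a six-membered ring: walking round it gives C8, C4, C9, C5, O6 and C7, and C7 closes back onto C8. C8 carries the methoxy group and C4 the acetoxy group, and both groups stay where they are. C9 and C7 are methylene carbons; C9 is joined to the carbonyl carbon C5, and C7 to the ring oxygen O6. The two bonds that break are thus the two links between a chain of four carbons, C7, C8, C4 and C9, and a unit made of C5 with its two oxygens. The chain becomes the diene `[CH2:7]=[C:8](OC)[C:4](=[CH2:9])OC(C)=O`, in which C7 and C9 are the methylene ends and C8 and C4 the inner carbons, still bearing their groups. The other fragment leaves as carbon dioxide, `O=[C:5]=[O:6]`, and the carbonyl oxygen of the ring stays on C5 as its second oxygen. No hydrogen moves: C7 and C9 each keep their two hydrogens. How high is the barrier to this fragmentation?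

No structure was relaxed in a solvent: each number there rests on single points at the gas-phase geometries and is set against the gas phase; energies are electronic, at B3LYP-D3(BJ)/def2-SVP, the barrier counted from the minimum at the reactant end of the path; 0.5 kcal/mol or less counts as about the same. The calculation gives a barrier of 38.7 kcal/mol in the gas phase. For acetonitrile, the conductor-like model lowers the barrier by 3.8 kcal/mol; SMD lowers it by 3.4 kcal/mol. For toluene, the conductor-like model lowers the barrier by 1.9 kcal/mol; SMD lowers it by 1.4 kcal/mol. In the conductor-like model the barrier comes out 1.9 kcal/mol lower in acetonitrile than in toluene. The charges are IAO charges. The labelled atoms are C4, C5, O6, C7, C8 and C9, the ring atoms of the reactant as drawn; at them C9-C5 and C7-O6 break, C9-C4, C8-C7 and O6-C5 rise to double bonds, and C4-C8 drops to a single bond. The labelled atoms bear 0.35 e more charge, whatever its sign, at the transition state than at the reactant end of the path. Take 100 steps computed alike whose labelled atoms bear over 0.10 e more charge, signs aside, at the transition state: acetonitrile in the conductor-like model lowers the barrier in 64 of them, leaves it about the same in 20 and raises it in 16; this step is among the 64 with the lower barrier; in SMD acetonitrile lowers this step's barrier.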